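`FC(F)(F)[C:8](/[CH:1]=[CH:5]\[CH3:7])=[CH:4]\c1ccccc1`

A trifluoromethyl group sits on C8 and a phenyl ring on C4 in the reaction `FC(F)(F)[C:8](/[CH:1]=[CH:5]\[CH3:7])=[CH:4]\c1ccccc1>>FC(F)(F)/[C:8](=[CH:1]/[CH:5]=[CH2:7])[CH2:4]c1ccccc1`. On the left side, C8 and C4 are joined by a double bond, C8 is joined to C1 by a single bond, C1 and C5 are joined by a double bond, and C5 carries C7, a methyl carbon that holds H7. The five carbons C4, C8, C1, C5 and C7 thus form a chain with two double bonds. On the right side, the former H7 stands on C4: H7-C4 forms and H7-C7 breaks. C7-C5 and C1-C8 each rise to a double bond, while C5-C1 and C8-C4 each drop to a single bond. The trifluoromethyl group stays on C8 and the phenyl ring stays on C4. The step drawn here, read from left to right, is a [1,5]-sigmatropic hydrogen shift.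

How high is the barrier to carrying H7 from C7 to C4, and how far does that number differ from level to level? How far apart in energy do the two sides lie at each level? The saddle point and the minima on both sides were optimised at B3LYP-D3(BJ)/def2-SVP, and each other level enters as a single point on those structures. The level is B3LYP-D3(BJ)/def2-SVP in the gas phase and the energies are given in electronic energy, unless something else is named; a barrier is counted from the reactant at its lowest located minimum.

Five other levels are taken in turn, beginning with the shifts. With the basis set as the one thing exchanged, in electronic energy in the gas phase, the change from B3LYP-D3(BJ)/def2-SVP to B3LYP-D3(BJ)/6-31G(d)//B3LYP-D3(BJ)/def2-SVP raises the barrier, counted from the reactant at its lowest located minimum, by 1.8 kcal/mol. A further exchange of basis set is the next case, and in electronic energy in the gas phase, the change from B3LYP-D3(BJ)/def2-SVP to B3LYP-D3(BJ)/def2-TZVP//B3LYP-D3(BJ)/def2-SVP raises the barrier, counted from the reactant at its lowest located minimum, by 1.1 kcal/mol. Exchanging the functional and keeping the basis set, in electronic energy in the gas phase, the change from B3LYP-D3(BJ)/def2-SVP to PBE0-D3(BJ)/def2-SVP//B3LYP-D3(BJ)/def2-SVP lowers the barrier, counted from the reactant at its lowest located minimum, by 1.8 kcal/mol. Exchanging both, in electronic energy in the gas phase, the change from B3LYP-D3(BJ)/def2-SVP to PBE0-D3(BJ)/def2-TZVP//B3LYP-D3(BJ)/def2-SVP lowers the barrier, counted from the reactant at its lowest located minimum, by 1.2 kcal/mol. A third functional comes in with the exchanged basis set, and in electronic energy in the gas phase, the change from B3LYP-D3(BJ)/def2-SVP to M06-2X/def2-TZVP//B3LYP-D3(BJ)/def2-SVP raises the barrier, counted from the reactant at its lowest located minimum, by 3.4 kcal/mol.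

Now the barriers themselves, in the same order. For H7 passing from C7 to C4, the calculation finds a 33.2 kcal/mol barrier in electronic energy above the reactant at its lowest located minimum at B3LYP-D3(BJ)/def2-SVP in the gas phase. One exchange of basis set yields a 35.0 kcal/mol barrier in electronic energy above the reactant at its lowest located minimum at B3LYP-D3(BJ)/6-31G(d)//B3LYP-D3(BJ)/def2-SVP in the gas phase. The other comes to a 34.3 kcal/mol barrier in electronic energy above the reactant at its lowest located minimum at B3LYP-D3(BJ)/def2-TZVP//B3LYP-D3(BJ)/def2-SVP in the gas phase. The next level in the order has a 31.4 kcal/mol barrier in electronic energy above the reactant at its lowest located minimum at PBE0-D3(BJ)/def2-SVP//B3LYP-D3(BJ)/def2-SVP in the gas phase. Its partner with the other basis set has a 32.0 kcal/mol barrier in electronic energy above the reactant at its lowest located minimum at PBE0-D3(BJ)/def2-TZVP//B3LYP-D3(BJ)/def2-SVP in the gas phase. The saddle point stands, at the remaining level, with a 36.6 kcal/mol barrier in electronic energy above the reactant at its lowest located minimum at M06-2X/def2-TZVP//B3LYP-D3(BJ)/def2-SVP in the gas phase.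

Now the reaction energies, again in that order. The step has a -1.5 kcal/mol reaction energy in electronic energy between the separate, relaxed molecules of the two sides at B3LYP-D3(BJ)/def2-SVP in the gas phase. The two exchanges of basis set give a -0.4 kcal/mol reaction energy in electronic energy between the separate, relaxed molecules of the two sides at B3LYP-D3(BJ)/6-31G(d)//B3LYP-D3(BJ)/def2-SVP in the gas phase and a -2.3 kcal/mol reaction energy in electronic energy between the separate, relaxed molecules of the two sides at B3LYP-D3(BJ)/def2-TZVP//B3LYP-D3(BJ)/def2-SVP in the gas phase. The next two levels give a -1.5 kcal/mol reaction energy in electronic energy between the separate, relaxed molecules of the two sides at PBE0-D3(BJ)/def2-SVP//B3LYP-D3(BJ)/def2-SVP in the gas phase and a -2.3 kcal/mol reaction energy in electronic energy between the separate, relaxed molecules of the two sides at PBE0-D3(BJ)/def2-TZVP//B3LYP-D3(BJ)/def2-SVP in the gas phase. The remaining level gives a -2.5 kcal/mol reaction energy in electronic energy between the separate, relaxed molecules of the two sides at M06-2X/def2-TZVP//B3LYP-D3(BJ)/def2-SVP in the gas phase.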